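`COC(=O)c1ccc(/[CH:5]=[CH:3]/[CH2:8][Se@:4](C)=[O:6])cc1`

Which bonds does this step change, and what barrier does it have? Se4 carries a methyl group, the oxygen O6 and the methylene carbon C8. C5, the alkene carbon that is not joined to C8, carries a hydrogen and a benzene ring whose para position holds a methyl ester group. The reaction as drawn is `COC(=O)c1ccc(/[CH:5]=[CH:3]/[CH2:8][Se@:4](C)=[O:6])cc1>>COC(=O)c1ccc([C@@H:5]([CH:3]=[CH2:8])[O:6][Se:4]C)cc1`. The step drawn here, read from left to right, is a [2,3]-sigmatropic rearrangement of an allylic sulfoxide or selenoxide (the Mislow-Evans type).

The reactant is an allylic selenoxide: C8 stands between Se4 and C3, the double bond C5-C3 is drawn trans, and Se4 is a stereocentre with a double bond to O6. The product is an allylic selenenate ester, in which O6 stands between Se4 and C5. Its stereocentre is C5, which bears the hydrogen, the benzene ring, O6 and C3. The new bond C5-O6 forms and C8-Se4 breaks in the same step. Se4-O6 drops to a single bond, C5-C3 drops to a single bond, and C3-C8 rises to a double bond. C8 is now the terminal methylene carbon of a vinyl group on C5, and Se4 is bonded to O6 and its methyl group alone. At the saddle point the reacting atoms form a ring of five atoms.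

As its zero a barrier has the reactant at its lowest located minimum; one level serves throughout, B3LYP-D3(BJ)/def2-SVP, and the energies are electronic; the structures are the gas-phase ones throughout, and a solvent model is laid on them in single-point calculations. This step has a barrier of 9.1 kcal/mol in the gas phase and one of 12.2 kcal/mol in a conductor-like polarizable continuum model of acetonitrile, a shift of +3.1 kcal/mol with the change of medium. Among the steps counted for the class, 157 in all, the median shift of the barrier is +2.8 kcal/mol; eight of ten lie between +1.9 kcal/mol and +3.4 kcal/mol; this step belongs to those counted and lies within that span. As for a further step of this class, the barrier in the gas phase plus 2.8 kcal/mol serves as the estimate of the one in the conductor-like model of acetonitrile; that estimate has a margin of 0.9 kcal/mol (so far does the span reach from its median); what the margin covers is the shift's spread among the counted steps, not a model's error. Worked through for this step, 9.1 kcal/mol plus 2.8 kcal/mol equals 11.9 kcal/mol; the barrier computed in the conductor-like model of acetonitrile is 12.2 kcal/mol, so that 0.3 kcal/mol lies between the two, inside the margin; had nothing been added, 3.1 kcal/mol would lie between the two. B3LYP-D3(BJ)/def2-SVP puts this step's gas-phase barrier too low: on the same geometries ωB97M-V/def2-TZVP gives 18.1 kcal/mol.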